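`C[C:5]([C-:7](C#N)[N+:1](c1ccccc1Cl)=[CH2:8])=[O:2]`

What does exchanging the group on N1 do to the barrier of this ring closure and to its transition state?

The single change is that group: the 2-chlorophenyl group of `[CH2:8]=[N+:1](c1ccccc1Cl)[C-:7](C#N)[C:5](C)=[O:2]` gives way to the 3,5-difluorophenyl group of `[CH2:8]=[N+:1](c1cc(F)cc(F)c1)[C-:7](C#N)[C:5](C)=[O:2]`, and every other atom stays in place. The chlorine stands ortho to N1, the two fluorines meta to it. For the 2-chlorophenyl member the step is drawn as `C[C:5]([C-:7](C#N)[N+:1](c1ccccc1Cl)=[CH2:8])=[O:2]>>C[C:5]1=[C:7](C#N)[N:1](c2ccccc2Cl)[CH2:8][O:2]1`. The 3,5-difluorophenyl member closes its ring in the same way. Reading the drawing, O2 of the acetyl group reaches the methylene end C8, and C8-O2 forms. In the same step C7-C5 rises to a double bond, while N1-C8 and C5-O2 each drop to a single bond. The varied group stands on N1. N1 gains no new bond of its own, but it is bonded to C8, an atom that does gain one. The change thus sits next to one end of the new bond.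

Three things are open. Does the barrier change with that group, and in which direction? What happens at the transition state, around C8-O2 and its two end atoms? And where does each member end?

Take the barrier. The level is ωB97M-V/def2-TZVP//B3LYP-D3(BJ)/def2-SVP in the gas phase, the energies are given in electronic energy and a barrier is counted from the reactant at its lowest located minimum, unless something else is named. On exchanging the group, from the 2-chlorophenyl member to the 3,5-difluorophenyl member the barrier in electronic energy above the reactant at its lowest located minimum at ωB97M-V/def2-TZVP//B3LYP-D3(BJ)/def2-SVP in the gas phase goes down by 1.6 kcal/mol, from 5.8 kcal/mol to 4.2 kcal/mol.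

Next come the transition states. The charges are IAO charges and the bond orders are of Wiberg's kind, in the IAO basis, at B3LYP-D3(BJ)/def2-SVP. As for the position along the path, the transition state is early in both members. The bond to inspect now is C8-O2, the one new bond of the step, with C8 next to the varied group and O2 at its other end. Side by side, the two members are about the same in the C8-O2 distance, the charge on C8 and the charge on O2, all at the transition state.

The step ends in the closed ring, `CC1=C(C#N)N(c2ccccc2Cl)CO1` for the 2-chlorophenyl member and `CC1=C(C#N)N(c2cc(F)cc(F)c2)CO1` for the 3,5-difluorophenyl member. For the energy of the whole step, the reaction energy in electronic energy between the reactant and the product, each at its lowest located minimum at ωB97M-V/def2-TZVP//B3LYP-D3(BJ)/def2-SVP in the gas phase for the 2-chlorophenyl member, -14.5 kcal/mol, and that for the 3,5-difluorophenyl member, -13.8 kcal/mol, are about the same.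

The method that supplied the geometries has its own pair of barriers: the barrier in electronic energy above the reactant at its lowest located minimum at B3LYP-D3(BJ)/def2-SVP in the gas phase for the 2-chlorophenyl member, 7.1 kcal/mol, is higher than that for the 3,5-difluorophenyl member, 5.3 kcal/mol.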